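Two bonds change in the reaction `C=[C:7](C)/[N+:1](=N\O)[O-:9]>>C=[C:7](C)[O:9]/[N:1]=N/O`: C7-O9 forms and C7-N1 breaks. The steps of one class all share one pattern of changing bonds between the same elements; in this step a carbon-oxygen bond forms and a carbon-nitrogen bond breaks; the members are steps that start from one molecule, taken from a public data set and computed anew. The class takes in which changing bonds share an atom and leaves out all else in a structure; in size the members go up to 10 non-hydrogen atoms. The reactant is an open chain of seven non-hydrogen atoms with a branch at C7 and a branch at N1. C7 is the inner carbon of an isopropenyl group: it bears a methylene end through a double bond, a methyl group through a single bond, and N1 through a single bond. N1 carries a formal positive charge and has three neighbours: C7, O9 and a second nitrogen, the last through a double bond. That second nitrogen bears a hydroxyl group. O9 is terminal, bonded to N1 alone, and carries a formal negative charge. C7 and O9 are both neighbours of N1, so the atoms of the new bond lie one atom apart in the reactant. C7 is the atom shared by the two changing bonds. In the product, the new bond gives C7 an oxygen neighbour, O9 now bridges C7 and N1 through single bonds, and each atom is formally neutral. The two barriers told here count from the minimum at the reactant end of the path; in this class one molecule passes through the saddle point; all at B3LYP-D3(BJ)/def2-SVP in the gas phase, the geometries and harmonic frequencies too. A barrier with zero-point energy is the electronic barrier plus the change in the energy that vibrations retain at absolute zero. The electronic barrier of this step, 49.6 kcal/mol, becomes 47.2 kcal/mol with zero-point energy: the correction amounts to -2.4 kcal/mol. -2.1 kcal/mol is the median correction over 137 of the class's steps, and -2.7 kcal/mol to -0.9 kcal/mol holds four in five of them; the step told here lies inside that range. A margin of 1.2 kcal/mol around the electronic barrier less 2.1 kcal/mol took in at least four in five of these steps: keep it for a further step. For this step the median correction gives 47.5 kcal/mol, the computed barrier 47.2 kcal/mol: a gap of 0.3 kcal/mol, inside the margin.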